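Every bond stays in place through this step, the sulfur keeps its drawn configuration, and you draw the start and the end alike: `CC(=O)Nc1cc(-c2c(-c3ccc(F)cc3)nc(SCc3ccc([S@@+](C)[O-])cc3)[n:3]2[CH:9]2[CH2:2][C:8]([CH3:7])([CH3:10])[NH:6][C:11]([CH3:1])([CH3:5])[CH2:12]2)ccn1`. The motion is a piperidine ring leaving its chair. Follow that ring round as C12-C11-N6-C8-C2-C9, and you meet one nitrogen, N6, which carries H6. On either side of N6 sits a carbon with a pair of methyl groups: C11 holds C1 and C5, and C8 holds C7 and C10. Across the ring from N6 you find C9, joined to N3 of an imidazole ring. That imidazole also bears a fluorophenyl group, a pyridine with an acetylamino group, and a sulfur link to a benzyl group ending in a methylsulfinyl group. All of that rides on C9 while the ring moves. The coordinates and energies were obtained with a neural network potential named OrbMol v2. Now ask what the drawing leaves open. Which way does each group on the ring point at the start? The chair is the one in which C1 on C11 is equatorial, C5 on C11 is axial, H6 on N6 is axial, C10 on C8 is equatorial, C7 on C8 is axial and N3 on C9 is equatorial. Where does the ring go from there? From the chair the ring moves to a twist-boat. What happens to the shape at N6 along the way? At the saddle point the angle sum at N6 comes to 352°; it is about 335° in the chair and about 340° in the twist-boat. And how deep is the fold of the whole ring? The total pucker of the ring reads 0.59 Å in the transition structure, against 0.52 Å in the chair and 0.73 Å in the twist-boat. The potential was trained to match ωB97M-V in def2-TZVPD. What, then, does the step cost you? Gas-phase electronic energy is meant, counted from the starting minimum. The ring has to make a climb of 7.9 kcal/mol to the saddle point. The path was followed from a single initial conformer. Where does the step leave you? The second minimum sits 3.5 kcal/mol above the first. From there you pay 4.4 kcal/mol for the reverse step. Is the starting chair the lower one? Whether this chair is the lower of the two was not computed. Other ways out of this chair, and the other chair, were not computed.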